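Which groups sit at the reacting atoms of this step, and which bonds change between them?

Take it atom by atom, starting from the groups on the drawing: `[CH:6]#[N+:2][CH2-:3].C[C:7]#[C:1]c1ccc(F)cc1>>C[C:7]1=[C:1](c2ccc(F)cc2)[CH2:3][N:2]=[CH:6]1`. As drawn, from left to right, this step is a 1,3-dipolar cycloaddition of a nitrile ylide to an alkyne.

The ylide is a chain of three heavy atoms. C6 carries a single hydrogen and a triple bond to N2, N2 carries the formal positive charge, and C3 is a methylene end with the formal negative charge. In the alkyne, C7 carries a methyl group and C1 carries a para-fluorophenyl group, and the triple bond C7-C1 joins these two carbons.

Now pair up the ends. The new bond C6-C7 joins the hydrogen-bearing end of the ylide to the methyl-bearing carbon of the alkyne. The new bond C3-C1 joins the methylene end to the aryl-bearing carbon. The product has a five-membered ring made of C1, C3, N2, C6 and C7. In that ring, C7-C1 is drawn as a double bond, the triple bond of the ylide appears as a double bond, and no formal charge remains.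

As its zero a barrier has the separated molecules; barriers are told in electronic energy, at B3LYP-D3(BJ)/def2-SVP; every structure stays as optimised in the gas phase; a solvent model changes the energy alone. This step has a barrier of 8.5 kcal/mol in the gas phase and one of 10.8 kcal/mol in a conductor-like polarizable continuum model of acetonitrile; that makes a shift of +2.3 kcal/mol. Looking at all 305 counted steps of this class, the shift of the barrier has +1.8 kcal/mol as its median and +1.1 kcal/mol to +2.6 kcal/mol as the span of eight in ten; this step, itself counted, lies within that span. Where a further step of this class comes in, the estimate of the barrier in the conductor-like model of acetonitrile is the value in the gas phase plus 1.8 kcal/mol, the margin being 0.8 kcal/mol, the farthest that the span runs from its median; the margin is as wide as the shift scatters in the class and says nothing of a model's accuracy. Carried out on this step, the rule gives 8.5 kcal/mol plus 1.8 kcal/mol, that is 10.3 kcal/mol; the calculation in the conductor-like model of acetonitrile gives 10.8 kcal/mol; the two lie 0.5 kcal/mol apart, inside the margin; with nothing added the gap would be 2.3 kcal/mol.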